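In `C[C:1]#[N+:2][CH-:5][C:9](F)=[CH2:4]>>C[C:1]1=[N:2][CH:5]=[C:9](F)[CH2:4]1`, a methyl group sits on C1 and a fluorine on C9, while C5 carries one hydrogen and C4 two. The step drawn here, read from left to right, is a 1,5-electrocyclisation of a C-vinyl nitrile ylide. The reactant `[CH2:4]=[C:9](F)[CH-:5][N+:2]#[C:1]C` is an open chain: C1 is triply bonded to N2, which bears the formal positive charge; N2 is singly bonded to C5, which bears the formal negative charge; C5 is singly bonded to C9, and C9 is doubly bonded to the methylene end C4. The product `C[C:1]1=[N:2][CH:5]=[C:9](F)[CH2:4]1` is neutral, with a five-membered ring of four carbons and one nitrogen. No bond breaks. The new bond is C1-C4, which joins the methyl-bearing carbon to the methylene end and closes the ring. C1-N2, triple in the reactant, is a double bond in the product. C5-C9 rises to a double bond, and C9-C4 drops to a single bond. The comparison is of electronic energies in the gas phase; by reaction energy is meant the difference between the reactant and the product, each at its lowest located minimum; the two levels differ in how the energy is computed, not in the structures: the geometries are those of B3LYP-D3(BJ)/def2-SVP. This step's reaction energy reads -36.7 kcal/mol at B3LYP-D3(BJ)/def2-SVP and -35.4 kcal/mol at B3LYP-D3(BJ)/def2-TZVP: a shift of +1.3 kcal/mol. Within the class, over 99 counted steps, the same change of level shifts the reaction energy by +1.2 kcal/mol in the median, by +0.6 kcal/mol to +1.9 kcal/mol in eight of ten; among those counted, this step lies inside that span. On a further step of the class, its reaction energy at B3LYP-D3(BJ)/def2-SVP plus 1.2 kcal/mol stands for the one at B3LYP-D3(BJ)/def2-TZVP, allowing 0.7 kcal/mol, that span's farthest reach from its median; the margin is on the shift between the two levels alone, not on how accurate either level is. For this step the rule yields -36.7 kcal/mol plus 1.2 kcal/mol, that is -35.5 kcal/mol, where B3LYP-D3(BJ)/def2-TZVP gives -35.4 kcal/mol, a gap of 0.1 kcal/mol, inside the margin. With the geometries unchanged, a better level, ωB97M-V/def2-TZVP, gives this step a reaction energy of -45.7 kcal/mol.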